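`[CuH:5]<-1<-2(<-[P:2](CC[P]2(C)C)(C)C)<-[CH:3]([C@H]2CC(c3cc(ccc3N2C(=O)OC)Cl)=O)=[CH2:4]1`

The organic partner is a dihydroquinolinone with a vinyl group on the ring carbon next to nitrogen, and that vinyl group, C3 and C4, is bound side-on to Cu5 in this copper hydride complex: `[CuH:5]<-1<-2(<-[P:2](CC[P]2(C)C)(C)C)<-[CH:3]([C@H]2CC(c3cc(ccc3N2C(=O)OC)Cl)=O)=[CH2:4]1>>[Cu:5]<-1([C@@H:3]([C@H]2CC(=O)c3cc(Cl)ccc3N2C(=O)OC)[CH3:4])<-[P](C)(CC[P:2]1(C)C)C`. The nitrogen ring is fused to a benzene ring that carries chlorine. The ring nitrogen carries a methoxycarbonyl group, and the same ring holds a ketone. The ring carbon bearing C3 is a stereocentre, and it stays bonded to C3 throughout the step. Arrows in the drawing mark ligand atoms that lend electrons to the metal, and arrows from neighbouring carbons stand together for one side-on hold. Read that way, the drawing places C3 and C4 on Cu5 as an alkene, and H5 on Cu5 as a hydride.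

The step is an insertion of an alkene into a copper-hydrogen bond that leaves copper on the inner carbon. A full answer next names what else sits on the metal. The ligands on Cu5 at the start include bis(dimethylphosphino)ethane. This chelate holds Cu5 through P2 and its partner phosphorus, with methyl groups on each phosphorus, and its ethane bridge completes a ring with the metal.

Which atoms move? In the drawing C4-H5 forms while Cu5-H5 and Cu5-C4 break. H5 is the travelling atom, while Cu5 keeps C3 and its phosphorus atoms, and the ring system rides along as a spectator. The product is an alkyl copper complex, with Cu5 on the carbon next to the ring and C4 as a methyl group.

The drawing leaves some matters open. Could the addition run the other way round? The direction of addition was set by the drawing and not found by the calculation, and the direction with Cu5 on C4 is not told here. The molecule also carries a ketone and a carbamate, and does H5 go to either before it reaches the alkene? Whether the hydride would take another group of the molecule first was not examined. What spin state do the points have? All three points were computed with paired spins, as a singlet. A neural network potential named OrbMol v2 provided both geometries and energies; OrbMol v2 approximates ωB97M-V/def2-TZVPD, and a small network taught at this level on similar steps corrected energies and geometries alike.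

Take the metal first. Cu5-H5 runs from 1.58 Å at the start to 1.59 Å at the saddle. At the start Cu5-C4 is 2.10 Å, at the transition state 2.07 Å, at the end 2.96 Å. Now the new bond. At the transition state C4-H5 is 1.72 Å, at the end 1.09 Å. The alkene carbons come next. C3-C4 measures 1.42 Å at the saddle, against 1.37 Å at the start and 1.53 Å at the end. The other contacts at the metal complete the picture. At the end Cu5-C3 stands at 2.00 Å. Cu5-P2 is 2.29 Å at the transition state and 2.38 Å at the end.

Now the energies. The measure is gas-phase electronic energy, from the starting minimum. The step passes through a saddle point 6.8 kcal/mol above the start. The barrier belongs to a single initial conformer. The second minimum sits 19.9 kcal/mol below the first. That leaves a barrier that comes to 26.7 kcal/mol for the way back. Last comes a note on the energies themselves. Zero-point energy is left out of the electronic energies, while a hydrogen moves in this step.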